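The question is how high the barrier is for moving two hydrogen atoms from `[H]/N=C(\C)[CH:5](C)[NH2:7]` to `C[C:8]#[N:1]`, and what number each level of theory gives for it on a single set of optimised geometries.

Two bonds have to form, C8-H5 and N1-H7, and two have to break, C5-H5 and H7-N7. H5 leaves C5 and ends on C8, the carbon of the cyano group. H7 leaves N7 and ends on N1, the nitrogen of that group. C5-N7 rises to a double bond. C8-N1 is drawn triple in `CC#N` and double in `[H]/N=C/C`. C5 also carries a methyl group and is joined to a carbon that holds a carbon-nitrogen double bond, and this double bond is drawn on both sides of the reaction. The products are therefore `[H]/N=C/C` and `[H]/N=C(C)/C(C)=N/[H]`, the second with carbon-nitrogen double bonds on two neighbouring carbons. All of these changes belong to the same step.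

At the saddle point the reacting atoms form a ring of six atoms, running C5, H5, C8, N1, H7, N7 and back to C5. That saddle point and the minima on both sides were optimised at B3LYP-D3(BJ)/def2-SVP in gas phase, and every other level in this answer is a single point on those geometries. What barrier does the geometry's own level give? What reaction energy belongs to it? And what numbers do the other levels give, taken one after another?

Barriers are counted from the separated molecules; unless something else is named they are given in electronic energy, in the gas phase, at B3LYP-D3(BJ)/def2-SVP. For this double hydrogen transfer the calculation gives a barrier in electronic energy above the separated molecules at B3LYP-D3(BJ)/def2-SVP in the gas phase that comes to 29.5 kcal/mol. The step as a whole carries a reaction energy of 7.8 kcal/mol in electronic energy between the separate, relaxed molecules of the two sides at B3LYP-D3(BJ)/def2-SVP in the gas phase.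

The next question concerns the first of the other levels. What do the same structures come to there? That single point comes to a barrier in electronic energy above the separated molecules at B3LYP/def2-SVP//B3LYP-D3(BJ)/def2-SVP in the gas phase that comes to 35.2 kcal/mol. For the step as a whole it has a reaction energy of 7.3 kcal/mol in electronic energy between the separate, relaxed molecules of the two sides at B3LYP/def2-SVP//B3LYP-D3(BJ)/def2-SVP in the gas phase. At B3LYP-D3(BJ)/def2-SVP, in electronic energy, the D3(BJ) dispersion term lowers the barrier, counted from the separated molecules, by 5.7 kcal/mol.

Two levels remain, and each replaces the basis set as well as the functional of the geometry's own level. The same questions go to the next of them now. The single points on these geometries return a barrier in electronic energy above the separated molecules at M06-2X/def2-TZVP//B3LYP-D3(BJ)/def2-SVP in the gas phase that comes to 43.6 kcal/mol. For the step as a whole they place a reaction energy of 12.5 kcal/mol in electronic energy between the separate, relaxed molecules of the two sides at M06-2X/def2-TZVP//B3LYP-D3(BJ)/def2-SVP in the gas phase. Going from B3LYP-D3(BJ)/def2-SVP to M06-2X/def2-TZVP//B3LYP-D3(BJ)/def2-SVP, in electronic energy in the gas phase, raises the barrier, counted from the separated molecules, by 14.1 kcal/mol.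

The remaining level again comes as single points on the same geometries. The saddle point and the two sides give a barrier in electronic energy above the separated molecules at ωB97M-V/def2-TZVP//B3LYP-D3(BJ)/def2-SVP in the gas phase that comes to 43.8 kcal/mol. For the step as a whole the calculation has a reaction energy of 11.1 kcal/mol in electronic energy between the separate, relaxed molecules of the two sides at ωB97M-V/def2-TZVP//B3LYP-D3(BJ)/def2-SVP in the gas phase. Going from B3LYP-D3(BJ)/def2-SVP to ωB97M-V/def2-TZVP//B3LYP-D3(BJ)/def2-SVP, in electronic energy in the gas phase, raises the barrier, counted from the separated molecules, by 14.3 kcal/mol.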